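`CC(C)/[CH:8]=[S+:6]/[O-:1].FC(F)(F)C(F)(F)[CH:4]=[CH2:2]>>CC(C)[C@H:8]1[S:6][O:1][CH2:2][C@@H:4]1C(F)(F)C(F)(F)F`

`CC(C)/[CH:8]=[S+:6]/[O-:1].C[CH:4]=[CH2:2]>>CC(C)[C@H:8]1[S:6][O:1][CH2:2][C@@H:4]1C`

The two reactions drawn here belong to one class: read from left to right, each is a 1,3-dipolar cycloaddition of a sulfine (a thiocarbonyl oxide) to an alkene.

What stays the same in both reactions is the dipole, a sulfine with the atoms C8, S6 and O1 in a chain. C8 carries an isopropyl group and one hydrogen and is doubly bonded to S6; S6 bears the formal positive charge, and O1, singly bonded to S6, bears the formal negative charge. The partner in both reactions is a terminal alkene with the double bond C4-C2, and C2 is a methylene end with no further group. In the pentafluoroethyl member and the methyl member alike, the same two bonds form: C8-C4 joins the carbon end of the sulfine to the substituted alkene carbon, and O1-C2 joins the oxygen to the methylene end. No bond breaks. C8-S6 drops to a single bond, and C4-C2 drops to a single bond. The reacting atoms form a ring of five atoms at the transition state, which is exo in each member. One group differs between the two reactions, the group on C4: pentafluoroethyl in the pentafluoroethyl member, methyl in the methyl member. C4 gains a bond in the reaction, so this group stands directly on a reacting atom. Each product is a saturated five-membered ring, running C8, S6, O1, C2, C4 and closing through C8-C4. The isopropyl group remains on C8 and the varied group on C4, and these two carbons are neighbouring ring atoms.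

For either member a barrier is the height above the separated molecules; both media use one set of geometries, optimised in the gas phase; the kind of energy and the level stay the same throughout: electronic energy, at B3LYP-D3(BJ)/def2-SVP; which barrier is the lower is said only for gaps over 1.0 kcal/mol.

In the gas phase, the pentafluoroethyl member has a barrier of 5.9 kcal/mol and the methyl member one of 11.6 kcal/mol: the pentafluoroethyl member has the lower barrier, by 5.7 kcal/mol.

In a conductor-like polarizable continuum model of toluene the calculation gives 7.5 kcal/mol for the pentafluoroethyl member and 12.6 kcal/mol for the methyl member, a gap of 5.1 kcal/mol with the pentafluoroethyl member as the lower.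

From the gas phase to the conductor-like model of toluene the pentafluoroethyl member's barrier moves by +1.6 kcal/mol and the methyl member's by +1.0 kcal/mol; the gap between the two, counted as the methyl member's barrier less the pentafluoroethyl member's, changes from +5.7 kcal/mol to +5.1 kcal/mol, by 0.6 kcal/mol.

Taking the counted pairs of the class together, 436 pairs of 356 reactions, the median size of a barrier's move is 1.2 kcal/mol, that of a gap's move 0.3 kcal/mol; 0.6 kcal/mol or less is the move of eight gaps in ten; the order that is called in the gas phase, in 297 pairs, stands in the conductor-like model of toluene in 272, is turned round in none and is too close to call in 25; the count takes in this pair too.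

As for a further pair of this class, carry the gap over from the gas phase to the conductor-like model of toluene unchanged and allow 0.6 kcal/mol, which covers eight cases of ten; a single barrier is another matter: its median move, 1.2 kcal/mol, is at least twice the gap's, 0.3 kcal/mol; none of these numbers says how accurate the continuum model is.

Worked on this pair: a move of 0.6 kcal/mol, within the allowance of 0.6 kcal/mol; and the order stands: the lower barrier is the pentafluoroethyl member's in the gas phase and in the conductor-like model of toluene.

How often such an estimate holds was counted on some computed cases of the class; for further cases it may hold less often.

The def2-SVP basis is too small for the bonds of oxidised sulfur. Outside that comparison, on the same geometries, the more reliable ωB97M-V/def2-TZVP gives gas-phase barriers of 18.5 kcal/mol for the pentafluoroethyl member and 22.5 kcal/mol for the methyl member.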